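Here is the step as drawn: `CO[C:4]1=[C:8](F)[CH2:1][S:3](=O)(=O)[CH2:2]1>>CO[C:4]([C:8](F)=[CH2:1])=[CH2:2].O=[S:3]=O`. The forecaster thought both carbon-sulfur bonds would lengthen in one stroke. As drawn, from left to right, this step is a cheletropic loss of sulfur dioxide from a 3-sulfolene to a diene.

I read the ring next. It has five atoms: S3, C1, C8, C4 and C2. The sulfur carries two oxygens and is bonded to C1 and C2. The methoxy group sits on C4. The fluorine sits on C8. Neither of these two carbons touches the sulfur. C1-S3 and C2-S3 break. C1-C8 rises to a double bond. C4-C2 rises to a double bond. C8-C4 drops to a single bond. What leaves is `O=S=O`. What stays is the diene `C=C(F)C(=C)OC`.

Now the lengths. The forecaster reasoned that positive character would build on C2 as C2 pulled away from S3. It mistakenly expected the methoxy oxygen to relieve that charge through C4, though that oxygen can conjugate with a positive charge on C1 and not with one on C2. The forecaster judged the fluorine on C8 a weaker donor, so on the same mistaken premise C1-S3 should stretch less. It concluded that C2-S3 would end up clearly longer than C1-S3 at the transition state.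

Now the height. The forecaster reasoned that the departing fragment would accept electron density from the ring. It expected the methoxy group to ease the barrier somewhat. It expected the fluorine to cancel that help largely. The forecaster concluded with one figure for the barrier.

Now the position. The forecaster pictured the diene not yet planar and the sulfur dioxide not yet free. It concluded that the transition state would sit in the middle of the path.

I stop reading structures here and open the calculation. One convention comes in at this point: barriers are counted from the reactant at its lowest located minimum; unless something else is named they are given in free energy (harmonic, 1 M), in the gas phase, at ωB97X-D/def2-TZVP//B3LYP-D3(BJ)/def2-SVP.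

How high is the climb? The calculation gives a 29.5 kcal/mol barrier in free energy (harmonic, 1 M) above the reactant at its lowest located minimum at ωB97X-D/def2-TZVP//B3LYP-D3(BJ)/def2-SVP in the gas phase. The blind forecast of 34.0 kcal/mol for the barrier in free energy (harmonic, 1 M) above the reactant at its lowest located minimum at ωB97X-D/def2-TZVP//B3LYP-D3(BJ)/def2-SVP in the gas phase came out 4.5 kcal/mol too high.

The overall energy change is my next item. The step has a reaction energy of -4.0 kcal/mol in free energy (harmonic, 1 M) between the separate, relaxed molecules of the two sides at ωB97X-D/def2-TZVP//B3LYP-D3(BJ)/def2-SVP in the gas phase.

Now I go to the top of the path. The structure there has a single imaginary frequency of 307i cm-1. Of the stretching of the two breaking bonds in the imaginary mode, C1-S3 makes up 66%.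

I take the bond on the fluorine side. The computed path has C1-S3 measuring 1.84 Å at the reactant end of the path and C1-S3 measuring 2.35 Å at the transition state. The forecast of 2.30 Å for C1-S3 came out 0.05 Å too short, which counts as a hit.

Then I take the bond on the methoxy side. The optimised structures show C2-S3 measuring 1.84 Å at the reactant end of the path and C2-S3 measuring 2.08 Å at the transition state. The forecast of 2.55 Å for C2-S3 came out 0.47 Å too long.

Lengths are one measure. I want a second one, so I ask how far each bond has come. The charges are IAO charges and the bond orders are of Wiberg's kind, in the IAO basis, at B3LYP-D3(BJ)/def2-SVP. The two breaking bonds show a C1-S3 bond order of 0.34 at the transition state and a C2-S3 bond order of 0.50. In the carbon chain I find a C1-C8 bond order of 1.35, a C4-C2 bond order of 1.20 and a C8-C4 bond order of 1.39.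

I put those values on a scale of progress. C1-S3 has covered 55% of the way to its product bond order. C2-S3 has covered 36% of the way to its product bond order. The two breaking bonds have made 45% of their change in bond order on average. Across the bonds the calculation has a synchronicity of 0.80 at the transition state. As to the position on the path, the blind forecast that the transition state would be central holds: the transition state is central.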